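Question: how far along its path does the saddle point of this step lie, how does that go with the reaction energy, and where does the step stand among its like? The answer begins at the reactant end of the path, before any bond has started to change. The step as drawn is `O=c1o[cH:7][cH:9][cH:3][cH:2]1.N#Cc1ccc([CH:1]=[CH2:6])cc1>>N#Cc1ccc([C@@H:1]2[C@H:2]3C(=O)O[C@H:7]([CH:9]=[CH:3]3)[CH2:6]2)cc1`. The step drawn here, read from left to right, is a Diels-Alder reaction of a 2-pyrone with an alkene.

The pyrone, `O=c1o[cH:7][cH:9][cH:3][cH:2]1`, is a six-membered ring of five carbons and one oxygen. Going round the ring from that oxygen, one meets C7, C9, C3 and C2, then the carbonyl carbon, which closes the ring back to the oxygen. Written with localised bonds, the ring has double bonds at C2-C3 and C9-C7, joined by the single bond C3-C9. These four carbons make up the diene, and C2 and C7 are its two ends. Each of the four carries one hydrogen. C2 is bonded to the carbonyl carbon, and C7 is bonded to the ring oxygen.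

The alkene, `N#Cc1ccc([CH:1]=[CH2:6])cc1`, has the double bond C1-C6. C1 carries one hydrogen and a benzene ring, and that ring has a cyano group at the position opposite C1. C6 is a methylene end and carries two hydrogens and no other group.

Two bonds form and none breaks. C2-C1 forms, joining the diene end beside the carbonyl carbon to the alkene carbon that bears the benzene ring. C7-C6 forms, joining the diene end beside the ring oxygen to the methylene end. Within the former diene, C3-C9 rises to a double bond, while C2-C3 and C9-C7 each drop to a single bond. C1-C6 drops to a single bond as well.

The product is `N#Cc1ccc([C@@H:1]2[C@H:2]3C(=O)O[C@H:7]([CH:9]=[CH:3]3)[CH2:6]2)cc1`. C1, C2, C3, C9, C7 and C6 now make up a new six-membered ring of carbons. C2 and C7 are the bridgeheads of the product, linked by three bridges: C3 and C9 with their double bond, C1 and C6, and the carbonyl carbon with the ring oxygen. The lactone unit is still present as drawn, and the benzene ring with its cyano group now hangs on C1.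

Counted from the complex of the two partners, the energies are electronic, at B3LYP-D3(BJ)/def2-SVP in the gas phase; how far a bond has come is measured by the share made of its change in Wiberg bond order from end to end of the path. This step's barrier is 22.6 kcal/mol and its reaction energy -13.9 kcal/mol. The saddle point in numbers: C2-C1 2.48 Å (bond order 0.26) and C7-C6 1.99 Å (bond order 0.50). The 32 steps of its class, computed alike, have a median of 40% for how far the two forming bonds have come at the saddle point, and eight of ten lie between 37% and 42%; here it is 40% on the mean: this step lies inside that span. These steps split at their median reaction energy, -13.6 kcal/mol: the more downhill half has its saddle points at a median of 40%, the other half at 42%: in this class the bonds have come less far at the saddle points of the more downhill steps; this step is of the more downhill half. From class to class: of the 116 classes computed alike, the third whose median reaction energies are the most downhill (-107.7 kcal/mol to -31.9 kcal/mol) has its classes' saddle points at a median of 27%, the middle third 40%, the third at the uphill end (-6.0 kcal/mol to +37.8 kcal/mol) 51%; this step's class, at -13.6 kcal/mol, is of the middle third; for related steps textbooks know this direction, the more downhill the earlier the saddle point, as the Hammond postulate. Eight of ten or more of the steps of this step's class keep within 3 points of its median; allow for as much on a next step of the class; less far the more downhill that next step is. This step's reaction energy is better taken from ωB97M-V/def2-TZVP, which on the same geometries gives -21.3 kcal/mol. At ωB97M-V/def2-TZVP the median reaction energy for this step's class would be about -21 kcal/mol in place of -13.6 kcal/mol.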